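I start at the reactant end, with every bond still as drawn. The molecule is `C[C:3](C[N:2]=[C:7](O)O)=[O:8]`. I read it atom by atom. C3 is a ketone carbon. It carries a methyl group, a double bond to O8 and a methylene group. That methylene group is bonded to N2. N2 is doubly bonded to C7, and C7 bears two hydroxyl groups.

Now the product, `C[C:3]12C[N:2]1[C:7](O)(O)[O:8]2`. I compare the two drawings. C3-N2 forms. C7-O8 forms. C3-O8 drops to a single bond. C7-N2 drops to a single bond. That is the whole list. I check the rings of the product. C3, the methylene carbon and N2 make a three-membered ring. C3, N2, C7 and O8 make a four-membered ring. The two rings share the C3-N2 edge. The methyl group stays on C3 and both hydroxyl groups stay on C7.

At the saddle point the reacting atoms C3, N2, C7 and O8 form a ring of four atoms. Two double bonds add across each other.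

What is open? How high is the barrier? Where on the path does the transition state lie? How far has each new bond come there? Do the bond changes come in one stage or in several?

I need conventions before I read anything. For the bonds, bond orders are Wiberg bond orders in the IAO basis. For the energies, energies are given in electronic energy at B3LYP-D3(BJ)/def2-SVP in the gas phase, unless something else is named, and a barrier is counted from the minimum at the reactant end of the path.

I walk the path now. I pick a point on the way up and look at the two gaps across the four-atom ring, from C3 to N2 and from C7 to O8. There, at 27% of the stretch of the path in which the bonds change the electronic energy at B3LYP-D3(BJ)/def2-SVP in the gas phase is 45.2 kcal/mol above the minimum at the reactant end of the path, with C3-N2 at 1.91 Å (bond order 0.20), C7-O8 at 2.21 Å (0.07).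

I note both distances and both bond orders and move on. Next I ask where the top is. In the calculation, the transition state comes at 60% of the stretch of the path in which the bonds change. I also want its character, and judged by how far the bond changes have come, the transition state is central.

Which of the two new bonds has come further at the top? The computed bond orders say that C3-N2 is further along than C7-O8 at the transition state.

I want a marker of progress for each bond. For one, C3-N2 reaches half of its change at 51% of the stretch of the path in which the bonds change. For the other, C7-O8 reaches half of its change at 67% of that stretch.

How many stages are there? The answer is that along the path the bonds change in one stage.

Now I step past the top and look at the same two contacts again. On the product side, at 75% of the stretch of the path in which the bonds change the electronic energy at B3LYP-D3(BJ)/def2-SVP in the gas phase is 58.5 kcal/mol above the minimum at the reactant end of the path, with C3-N2 at 1.60 Å (bond order 0.77), C7-O8 at 1.79 Å (0.54).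

The height of the climb remains. The path itself has a barrier in electronic energy above the minimum at the reactant end of the path at B3LYP-D3(BJ)/def2-SVP in the gas phase that comes to 62.4 kcal/mol. On the same geometries, the second method yields a barrier in electronic energy above the minimum at the reactant end of the path at ωB97M-V/def2-TZVP//B3LYP-D3(BJ)/def2-SVP in the gas phase that comes to 57.6 kcal/mol.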